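`CC[C:9](C)=[N+:3]=[N-:8].C[C:5]#[C:2]c1ccccn1`

Let us start with the ring of atoms in which the bonds change: at the transition state the reacting atoms C9, N3, N8, C2 and C5 form a ring of five. Here is the step on the board, labels included: `CC[C:9](C)=[N+:3]=[N-:8].C[C:5]#[C:2]c1ccccn1>>CC[C@:9]1(C)[N:3]=[N:8][C:2](c2ccccn2)=[C:5]1C`. The step drawn here, read from left to right, is a 1,3-dipolar cycloaddition of a diazo compound to an alkyne.

We read the structures slowly. C9 carries a methyl group and an ethyl group, and it is doubly bonded to N3, which in turn is joined to the terminal nitrogen N8. In the other molecule, C5 carries a methyl group and C2 carries the pyridine ring, attached through the ring carbon next to the ring nitrogen. C5 and C2 are joined by the triple bond. Two bonds form, C9-C5 and N8-C2, and these two bonds close the ring. C9-N3 drops to a single bond. C5-C2 is drawn triple on the left and double on the right, with the methyl group still on C5 and the pyridine ring still on C2. In the drawn ring, C9 keeps its methyl and ethyl groups and has four single bonds.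

We fix two conventions before any number goes up. Energies are given in electronic energy at B3LYP-D3(BJ)/def2-SVP in the gas phase and a barrier is counted from the complex of the two partners, unless something else is named. By bond order is meant the Wiberg bond order in the IAO basis.

Where along the path does the transition state lie? The transition state is reached at 30% of the stretch of the path in which the bonds change. And how far have the two forming bonds come there, by bond order? The two forming bonds have made 25% of their change in bond order at the transition state, on average: by that measure (under 40% early, over 60% late) it is early; where it lies on the way, in per cent of the stretch, is another measure. How high is that transition state? The calculation gives a 17.1 kcal/mol barrier at B3LYP-D3(BJ)/def2-SVP in the gas phase, in electronic energy, above the complex of the two partners. Beside it we write a 17.6 kcal/mol barrier at ωB97M-V/def2-TZVP//B3LYP-D3(BJ)/def2-SVP in the gas phase, in electronic energy, above the complex of the two partners.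

Now we keep our eyes on C9 and C5, and on N8 and C2. At 51% of the stretch of the path in which the bonds change, the electronic energy at B3LYP-D3(BJ)/def2-SVP in the gas phase is 10.0 kcal/mol above the complex of the two partners, with C9-C5 at 1.96 Å (bond order 0.63), N8-C2 at 2.19 Å (0.43). Do these two bonds change together or one after the other? Along the path N8-C2 lags behind C9-C5. Where does each of them reach half of its change? C9-C5 reaches half of its change at 42% of the stretch of the path in which the bonds change; N8-C2 reaches half of its change at 61% of that stretch. The path runs in one stage.

We return to C9 with C5 and N8 with C2: at 99% of the stretch of the path in which the bonds change, the electronic energy at B3LYP-D3(BJ)/def2-SVP in the gas phase is 33.4 kcal/mol below the complex of the two partners, with C9-C5 at 1.55 Å (bond order 0.96), N8-C2 at 1.54 Å (0.99). From the point at 99% of that stretch the energy has 20.1 kcal/mol yet to fall to the minimum at the product end of the path. Over the whole path we write down a reaction energy of -53.5 kcal/mol at B3LYP-D3(BJ)/def2-SVP in the gas phase, in electronic energy, between the minima at the two ends of the path.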